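`C[C:5]([O:6][C@H:4](C(=O)C(F)(F)F)[CH:3]=[CH2:8])=[CH2:9]`

Two bonds define this rearrangement: C9-C8 forms and O6-C4 breaks. In the reactant `C[C:5]([O:6][C@H:4](C(=O)C(F)(F)F)[CH:3]=[CH2:8])=[CH2:9]` the oxygen O6 links the vinylic carbon C5 to the carbon C4, which also carries the trifluoroacetyl group and the vinyl unit C3-C8. The methylene ends C9 and C8 are the termini of this chain of six atoms. As the structures are drawn, C5-O6 rises to a double bond and C4-C3 rises to a double bond, while C9-C5 drops to a single bond and C3-C8 drops to a single bond. The product `C[C:5](=[O:6])[CH2:9][CH2:8]/[CH:3]=[CH:4]\C(=O)C(F)(F)F` is a methyl ketone joined through two methylene groups to an alkene that bears the trifluoroacetyl group. At the saddle point the reacting atoms form a ring of six atoms, in the boat shape, with the trifluoroacetyl carbonyl s-cis to the developing C4-C3 double bond.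

The saddle point and the minima on either side of it were optimised at B3LYP-D3(BJ)/def2-SVP; each further level enters as a single point on those same structures. What is open is quantitative. How high is the barrier of this step, and by how much does the figure differ when another level evaluates the energy? What does the dispersion term contribute? A convention is needed before any energy is quoted: the level is B3LYP-D3(BJ)/def2-SVP in the gas phase and the energies are given in electronic energy, unless something else is named; a barrier is counted from the reactant at its lowest located minimum.

The dispersion term can be isolated within one basis set: at B3LYP-D3(BJ)/def2-SVP, in electronic energy, the D3(BJ) dispersion term lowers the barrier, counted from the reactant at its lowest located minimum, by 2.5 kcal/mol. The remaining levels are taken by name, each referred to the level of the geometry. With the other basis set, set against B3LYP-D3(BJ)/def2-SVP, B3LYP/6-31G(d)//B3LYP-D3(BJ)/def2-SVP raises the barrier, counted from the reactant at its lowest located minimum, by 1.1 kcal/mol, both in electronic energy in the gas phase (this shift includes the effect of dropping the dispersion correction). For the next level, set against B3LYP-D3(BJ)/def2-SVP, PBE0-D3(BJ)/def2-SVP//B3LYP-D3(BJ)/def2-SVP raises the barrier, counted from the reactant at its lowest located minimum, by 3.7 kcal/mol, both in electronic energy in the gas phase. Then, set against B3LYP-D3(BJ)/def2-SVP, ωB97X-D/def2-SVP//B3LYP-D3(BJ)/def2-SVP raises the barrier, counted from the reactant at its lowest located minimum, by 8.0 kcal/mol, both in electronic energy in the gas phase. For the remaining level, set against B3LYP-D3(BJ)/def2-SVP, M06-2X/6-311+G(d,p)//B3LYP-D3(BJ)/def2-SVP raises the barrier, counted from the reactant at its lowest located minimum, by 8.4 kcal/mol, both in electronic energy in the gas phase.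

The reaction energy is a separate question: where does the product lie relative to the reactant? The calculation at the geometry's own level gives a -27.0 kcal/mol reaction energy in electronic energy between the separate, relaxed molecules of the two sides at B3LYP-D3(BJ)/def2-SVP in the gas phase. The first two single points yield a -27.8 kcal/mol reaction energy in electronic energy between the separate, relaxed molecules of the two sides at B3LYP/def2-SVP//B3LYP-D3(BJ)/def2-SVP in the gas phase and a -28.6 kcal/mol reaction energy in electronic energy between the separate, relaxed molecules of the two sides at B3LYP/6-31G(d)//B3LYP-D3(BJ)/def2-SVP in the gas phase. Next come a -28.4 kcal/mol reaction energy in electronic energy between the separate, relaxed molecules of the two sides at PBE0-D3(BJ)/def2-SVP//B3LYP-D3(BJ)/def2-SVP in the gas phase and a -28.1 kcal/mol reaction energy in electronic energy between the separate, relaxed molecules of the two sides at ωB97X-D/def2-SVP//B3LYP-D3(BJ)/def2-SVP in the gas phase. The series closes with a -25.2 kcal/mol reaction energy in electronic energy between the separate, relaxed molecules of the two sides at M06-2X/6-311+G(d,p)//B3LYP-D3(BJ)/def2-SVP in the gas phase.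

What this case shows is confined to these six levels and this one saddle point. As for the barriers themselves, with the saddle point and the minima on both sides kept as optimised at B3LYP-D3(BJ)/def2-SVP, the barrier in electronic energy above the reactant at its lowest located minimum in the gas phase comes to 25.1 kcal/mol at B3LYP-D3(BJ)/def2-SVP, 26.1 kcal/mol at B3LYP/6-31G(d), 27.5 kcal/mol at B3LYP/def2-SVP, 33.4 kcal/mol at M06-2X/6-311+G(d,p), 28.8 kcal/mol at PBE0-D3(BJ)/def2-SVP and 33.1 kcal/mol at ωB97X-D/def2-SVP.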